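The bonds to be made and broken stand in the reaction `C[C:1](C)=[C:3](N)[C:7](=[O:2])[NH:8]O>>C[C:1](C)([C:3](N)=[C:7]=[O:2])[NH:8]O`: N8-C1 is made and N8-C7 is broken. By its class are meant the steps of two public data sets, computed anew, that share its pattern of bonds formed, broken and changed in order between the same elements. The reactant `C[C:1](C)=[C:3](N)[C:7](=[O:2])[NH:8]O` is an open-chain hydroxamic acid built on a tetrasubstituted carbon-carbon double bond, C3-C1. C1 is the end of that double bond that carries two methyl groups. C3, the other end, carries an amino group and is joined to C7. C7 is the carbonyl carbon of the hydroxamic acid: it is double-bonded to O2 and single-bonded to C3 and N8. N8 carries one hydrogen and a hydroxy group. The unit that changes its place is the whole hydroxyamino group, N8 with its hydrogen and its hydroxy oxygen: it leaves the carbonyl carbon C7 and arrives on the dimethyl-substituted carbon C1, two atoms along the chain by way of C3. In the same step C3-C1 drops to a single bond and C7-C3 rises to a double bond. C7-O2 is drawn as a double bond on both sides of the arrow. Bonds to the two methyl groups and to the amino nitrogen are unchanged as drawn, and no hydrogen atom changes its place. At the saddle point N8, C1, C3 and C7 form a ring of four atoms, and C7-O2 lies outside that ring. The product `C[C:1](C)([NH:8]O)[C:3](N)=[C:7]=[O:2]` is a ketene with a new N8-C1 bond and a new double bond between C7 and C3. C1 now bears two methyl groups, N8 and C3, and C7 now bears C3 and O2, each by a double bond. Barriers from the minimum at the reactant end of the path, in electronic energy, in the gas phase, on geometries optimised at B3LYP-D3(BJ)/def2-SVP. Between M06-2X/def2-TZVP and ωB97M-V/def2-TZVP this step's barrier moves by -1.8 kcal/mol: from 52.8 kcal/mol to 51.0 kcal/mol. For that change the class's median is -1.5 kcal/mol over 181 steps computed alike; eight of ten lie between -2.2 kcal/mol and -0.9 kcal/mol; this step lies inside that span. Add the class's median to a barrier at M06-2X/def2-TZVP: in eight of ten or more of these steps the sum lay within 0.7 kcal/mol of the barrier at ωB97M-V/def2-TZVP; on a next step of the class allow for as much. This step's own sum, 51.3 kcal/mol, misses its barrier at ωB97M-V/def2-TZVP by 0.3 kcal/mol: within the allowance; with nothing added the two barriers lie 1.8 kcal/mol apart; this step is itself among the 181 steps counted.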